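`[Pd+:5]<-1([CH2:1][CH2:6]c2c(cc(OC)c(c2)-c2occ(CN(CC)CC)n2)N)<-[P:3](C(C)C)(CC[P:2]1(C(C)C)C(C)C)C(C)C`

An arylethyl chain is the organic partner, held on a cationic palladium, Pd5, through its end carbon C1. C6, the next carbon along, carries the aromatic ring, which bears an amino group, a methoxy group and an oxazole with a diethylaminomethyl arm. Here is the step: `[Pd+:5]<-1([CH2:1][CH2:6]c2c(cc(OC)c(c2)-c2occ(CN(CC)CC)n2)N)<-[P:3](C(C)C)(CC[P:2]1(C(C)C)C(C)C)C(C)C>>[PdH+:5]<-1<-2(<-[CH:6](c3c(cc(c(c3)-c3nc(co3)CN(CC)CC)OC)N)=[CH2:1]1)<-[P:3](C(C)C)(CC[P:2]2(C(C)C)C(C)C)C(C)C`.

What happens here is the loss of a beta hydrogen from a cationic palladium alkyl to the metal. In the drawing Pd5-H6 forms while C6-H6 breaks; C6 joins Pd5 as part of the bound alkene. The neural network potential OrbMol v2 produced both geometries and energies. The ligands of Pd5 at the start include bis(diisopropylphosphino)ethane, and the system is a singly charged cation, computed without a counterion. At the start H6 and C6 are held by Pd5 in an agostic contact, which the drawing omits. On Pd5, C1 lies opposite P2 at the start and the former H6 opposite P3 at the end; forms with the ligands rearranged were left out. A blind forecast of the step ran as follows.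

Working from the drawing, the type of step and a note on the start, with no number in hand, the forecaster reasoned that the start was already a held, side-on structure, with the C6-H6 bond leaning into the open site on the cationic metal, and that most of the cost of bringing that bond to Pd5 had been paid. It pictured what remained as a short slide of H6 from C6 to Pd5 while C1 and C6 tightened into a bound alkene. It took the chelating diphosphine for a strong, electron-rich donor that helped the metal push electrons into the antibonding orbital of the breaking bond, though it charged something for sending H6 to a site opposite a phosphorus. It judged that the isopropyl groups added crowding yet changed little, as the geometry hardly shifted. It counted the aryl group on C6 in favour of the step, reasoning that the ring shared electrons with the forming alkene and that its amino and methoxy donors eased the partial positive charge building at C6. From all this it settled on a small barrier. It placed the saddle fairly late, with Pd5-H6 almost a full hydride bond and C6-H6 well stretched, the hydrogen mostly on the metal.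

Now for the calculation on this same step. OrbMol v2 aims to copy ωB97M-V/def2-TZVPD, and a small network trained at this level on like steps corrected its electronic energies. Zero-point energy is left out of the electronic energies, while a hydrogen moves in this step. Counting starts at the starting minimum, with gas-phase electronic energy. The path takes a climb of 5.8 kcal/mol to the saddle point. A single starting conformer underlies the barrier. On the barrier the forecaster gave 5.0 kcal/mol, which is 0.8 kcal/mol too low. The end minus the start comes to 0.5 kcal/mol, and the two count as level.

The geometry of the saddle point comes next. At the transition state Pd5-H6 is 1.60 Å, in the product form 1.57 Å, and the forecast of 1.63 Å for Pd5-H6 in the transition state came out 0.03 Å too long. In the reactant form C6-H6 is 1.17 Å, at the saddle point 1.64 Å, and the guess for C6-H6 in the transition structure, 1.48 Å, came out 0.16 Å too short.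

The remaining bonds at the metal follow. Pd5-C6 passes from 2.33 Å in the reactant form to 2.27 Å at the transition state, and Pd5-C1 moves from 2.04 Å through 2.15 Å at the transition state to 2.33 Å. At the saddle point C1-C6 comes to 1.41 Å; it is 1.50 Å in the reactant form and 1.37 Å in the product form. Pd5-P3 reads 2.32 Å at the saddle point, against 2.24 Å in the reactant form and 2.37 Å in the product form, and Pd5-P2 comes to 2.30 Å at the saddle, against 2.36 Å in the reactant form and 2.24 Å in the product form. Just this one step of the cycle was computed.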